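Reading the left side of the drawing: a trimethylsilyl group sits on a ring nitrogen, a carbonyl group sits right beside that nitrogen, and a trifluoromethyl group stands on the ring carbon next to the carbonyl carbon. The reaction as drawn: `C[Si:9](C)(C)[N:7]1C[C@@H](C(F)(F)F)[C:1]1=[O:8]>>C[Si:9](C)(C)[O:8][C:1]1=[N:7]C[C@H]1C(F)(F)F`. As drawn, from left to right, this step is a 1,3-shift of a silyl group from nitrogen to oxygen.

The reactant's ring has four members, one nitrogen and three carbons, with the nitrogen and the carbonyl carbon as neighbours, so this is a four-membered cyclic amide with silicon on its nitrogen. N7 carries three bonds: to Si9, to C1 and to the ring methylene. C1 is bonded to N7, to O8 by a double bond, and to the ring carbon that holds the trifluoromethyl group and one hydrogen. Si9 carries three methyl groups beside N7. O8 is bonded to C1 alone.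

Four bonds change, all among Si9, N7, C1 and O8. Si9-O8 forms and Si9-N7 breaks, so silicon changes partner and keeps its three methyl groups. N7-C1 rises to a double bond. C1-O8 drops to a single bond. The ring methylene and the carbon with the trifluoromethyl group keep all their bonds, and the drawing gives that stereocentre the same arrangement on both sides.

The product's ring still has four members, and it now holds a carbon-nitrogen double bond. O8 now bears Si9 and C1, as the oxygen of a silyl ether, and N7 bears no silicon.

Both barriers are electronic energies in the gas phase, counted from the reactant at its lowest located minimum, on geometries from B3LYP-D3(BJ)/def2-SVP. From B3LYP-D3(BJ)/def2-SVP to B3LYP-D3(BJ)/def2-TZVP this step's barrier goes from 39.5 kcal/mol to 39.4 kcal/mol: by -0.1 kcal/mol. Eight of ten of the 77 steps of its class computed alike show a move between -0.9 kcal/mol and -0.1 kcal/mol, with a median of -0.5 kcal/mol: this step lies at the upper edge of that span. Add the class's median to a barrier at B3LYP-D3(BJ)/def2-SVP: in eight of ten or more of these steps the sum lay within 0.4 kcal/mol of the barrier at B3LYP-D3(BJ)/def2-TZVP; on a next step of the class allow for as much. On this step itself 39.5 kcal/mol with the median added gives 39.0 kcal/mol, 0.4 kcal/mol from the 39.4 kcal/mol at B3LYP-D3(BJ)/def2-TZVP: within that allowance.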